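`N#Cc1ccc([C:7]2=[CH:2][CH:9]=[CH:5][CH2:8][S:3]2)cc1`

Bonds to make and break, by label, beginning at S3-C8, in this reaction: `N#Cc1ccc([C:7]2=[CH:2][CH:9]=[CH:5][CH2:8][S:3]2)cc1>>N#Cc1ccc([C:7](/[CH:2]=[CH:9]\[CH:5]=[CH2:8])=[S:3])cc1`. The step drawn here, read from left to right, is a six-electron ring opening of a 2H-thiopyran, in which the bond from sulfur to the saturated ring carbon breaks, to an open-chain thiocarbonyl compound with a cis middle double bond.

Left side: a six-membered ring of one sulfur and five carbons, running S3, C7, C2, C9, C5, C8 and back to S3, with double bonds drawn at C7-C2 and C9-C5. C8 is the ring's methylene carbon, with two hydrogens, bonded to S3 and C5. Right side: an unbranched chain of five carbons from C7 to C8, with S3 as a terminal atom on C7 and a methylene end at C8.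

Bond changes: S3-C8 breaks, and that is the one connection lost. The right side has no new connection between atoms that were apart on the left. The rest is a redrawing of the double bonds. S3-C7 rises to a double bond. C9-C2 rises to a double bond. C8-C5 rises to a double bond. C2-C7 drops to a single bond. C5-C9 drops to a single bond.

Substituents at the reacting atoms: C7 carries a phenyl ring with a cyano group para to C7. C2, C9 and C5 carry one hydrogen each.

A reaction energy is the difference between the reactant and the product, each at its lowest located minimum; only the level of the energy changes: the geometries are those of B3LYP-D3(BJ)/def2-SVP; the energies are electronic, in the gas phase. From B3LYP/def2-SVP to B3LYP-D3(BJ)/def2-SVP this step's reaction energy goes from 14.7 kcal/mol to 16.2 kcal/mol; the shift is +1.5 kcal/mol. In this class, with 290 steps counted, shifts run from +1.4 kcal/mol to +4.0 kcal/mol in eight cases of ten, with a median of +2.7 kcal/mol; this step is among those counted and lies inside that span. On a further step of the class, add 2.7 kcal/mol to its reaction energy at B3LYP/def2-SVP to estimate the one at B3LYP-D3(BJ)/def2-SVP, allowing 1.3 kcal/mol (how far the span above reaches from its median); what the margin covers is the shift's spread among the counted steps, not the error of either level. For this step the rule yields 14.7 kcal/mol plus 2.7 kcal/mol, that is 17.4 kcal/mol; the calculation at B3LYP-D3(BJ)/def2-SVP has 16.2 kcal/mol, a gap of 1.2 kcal/mol, inside the margin.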